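`CC(=O)[N-:9]/[N+:1](C)=[N:4]/C.C/[CH:2]=[CH:6]\C`

An acetyl group sits on N9, a methyl group on N1 and another on N4, and the alkene carries one methyl group on each of C2 and C6: `CC(=O)[N-:9]/[N+:1](C)=[N:4]/C.C/[CH:2]=[CH:6]\C>>CC(=O)[N:9]1[N:1](C)[N:4](C)[C@@H:2](C)[C@H:6]1C`. As drawn, from left to right, this step is a 1,3-dipolar cycloaddition of an azimine to an alkene. The left side holds two molecules. The azimine `C/[N:4]=[N+:1](\C)[N-:9]C(C)=O` is a chain of three nitrogens in the order N9, N1, N4, with a formal minus charge on N9, a formal plus charge on N1 and a double bond between N1 and N4. The alkene `C/[CH:2]=[CH:6]\C` is a chain of four carbons, drawn cis, with its double bond between C2 and C6. The right side holds one molecule, `CC(=O)[N:9]1[C@H:6](C)[C@H:2](C)[N:4](C)[N:1]1C`, a neutral ring of five atoms: three nitrogens in a row and two carbons. N4-C2 is a new bond, and N9-C6 is a new bond, and these two close the ring. N4-N1 drops to a single bond, and C2-C6 drops to a single bond. No bond is gone on the product side. N4 now carries three single bonds, to N1, C2 and its methyl carbon, and N9 also has three, to N1, C6 and the carbonyl carbon. C2 and C6 each hold one hydrogen and are stereocentres in the drawn product. The geometries come from B3LYP-D3(BJ)/def2-SVP and stay the same at both levels; each reaction energy is taken between the separate, relaxed molecules of the two sides; the energies are electronic, in the gas phase. This step's reaction energy reads -38.3 kcal/mol at B3LYP/def2-SVP and -48.6 kcal/mol at B3LYP-D3(BJ)/def2-SVP: the reaction energy shifts by -10.3 kcal/mol. Over 232 counted steps of this class, the median shift is -9.4 kcal/mol, with eight of ten between -10.9 kcal/mol and -7.8 kcal/mol; among those counted, this step lies inside that span. With a further step of this class in hand, the class's rule gives that step's reaction energy at B3LYP-D3(BJ)/def2-SVP as the one at B3LYP/def2-SVP less 9.4 kcal/mol, allowing 1.6 kcal/mol (how far that span reaches from its median); such a margin covers the move from one level to the other and says nothing of the error left at the second. Worked on this step, -38.3 kcal/mol less 9.4 kcal/mol makes -47.7 kcal/mol; the calculation at B3LYP-D3(BJ)/def2-SVP has -48.6 kcal/mol; the difference, 0.9 kcal/mol, is inside the margin.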